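Notes to self on `C=CC[N:8]=[O:4].[NH3:3]>>C=CC[N:8]([OH:4])[NH2:3]`. Start with what is drawn. The nitroso compound `C=CC[N:8]=[O:4]` has N8 doubly bonded to O4, and N8 also carries an allyl group: a methylene sits directly on N8, and the carbon-carbon double bond comes only beyond that methylene. The other reactant is ammonia, `[NH3:3]`, with N3 bearing H3 and two further hydrogens. In the product `C=CC[N:8]([NH2:3])[OH:4]` N8 holds three things: the allyl group, an amino group through N3, and a hydroxyl group made of O4 and the former H3.

So the bookkeeping is short. N8-N3 forms. O4-H3 forms. N3-H3 breaks. N8-O4 drops to a single bond. The reacting atoms N8, N3, H3 and O4 form a ring of four atoms at the transition state.

What would one expect from the structures alone? The forecaster reasoned that ammonia adds across the nitroso group in one continuous motion, with no intermediate expected on the way. It reasoned that N3 should attack N8 at the outset, and that negative charge would then collect on O4 and pull H3 across. The forecaster thought that N3-H3 would therefore give way in the later part of the path. The allyl group was thought to be a bystander, because the methylene should keep its double bond apart from the nitroso group. On the height, the forecaster argued that the weak pi bond of the nitroso group should help, while the hydrogen transfer inside a small ring would be the costly part. It expected a transition state of central character.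

Now the calculation. Two conventions to fix: unless something else is named, an energy here is an electronic energy at B3LYP-D3(BJ)/def2-SVP in the gas phase, and a barrier is counted from the complex of the two partners; and the bond orders are of Wiberg's kind, in the IAO basis.

Walk the path from the reactant end. The thing to look at in the opening part is the distance between the two nitrogens, set against where H3 still sits: at 25% of the stretch of the path in which the bonds change the electronic energy at B3LYP-D3(BJ)/def2-SVP in the gas phase is 18.0 kcal/mol above the complex of the two partners, with N8-N3 at 1.97 Å (bond order 0.29), O4-H3 at 2.20 Å (0.01), N3-H3 at 1.02 Å (0.91).

Next, look near the top, where all three contacts of the ring matter: at 75% of that stretch the energy is 45.2 kcal/mol, with N8-N3 at 1.55 Å (bond order 0.89), O4-H3 at 1.45 Å (0.31), N3-H3 at 1.17 Å (0.59).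

Where does the saddle point itself lie? In the calculation, the transition state comes at 73% of the stretch of the path in which the bonds change. Its character: the blind forecast that the transition state would be central holds: judged by how far the bond changes have come, the transition state is central.

Do the bonds change together or one after the other? For the nitrogen-nitrogen contact, N8-N3 is half changed at 48% of the stretch of the path in which the bonds change. For the hydrogen leaving N3, N3-H3 is half changed at 78% of that stretch. On the sequence, the blind forecast that N8-N3 would change before N3-H3 along the path holds: along the path N8-N3 changes before N3-H3. The other new bond gets its own statement: along the path N8-N3 changes before O4-H3.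

How many stages does the profile have? The blind forecast that the path would run in one stage holds: the path runs in one stage.

How high is the top? The path's own level gives a 45.4 kcal/mol barrier in electronic energy above the complex of the two partners at B3LYP-D3(BJ)/def2-SVP in the gas phase. A single-point check on the same geometries yields a 44.6 kcal/mol barrier in electronic energy above the complex of the two partners at ωB97M-V/def2-TZVP//B3LYP-D3(BJ)/def2-SVP in the gas phase. As for the height, the blind forecast of 30.0 kcal/mol for the barrier in electronic energy above the complex of the two partners at B3LYP-D3(BJ)/def2-SVP in the gas phase came out 15.4 kcal/mol too low.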